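Notes to self, starting from the drawing: `CC(=O)[C@@H:1]1[O:4][CH:6]=[C:8]1C>>CC(=O)/[CH:1]=[C:8](\C)[CH:6]=[O:4]`. The reactant holds a four-membered ring of C1, O4, C6 and C8. C1 carries the acetyl group and one hydrogen, and it is bonded to both O4 and C8. C8 carries the methyl group and has a double bond to C6, and C6 carries one hydrogen and is bonded to O4. On the product side there is an open chain: the acetyl group stays on C1, the methyl group stays on C8, and C6 is now an aldehyde carbon. Bond by bond, O4-C1 breaks, C8-C1 rises to a double bond, O4-C6 rises to a double bond and C6-C8 drops to a single bond.

As drawn, from left to right, this step is a four-electron ring opening of a 2H-oxete.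

The saddle point and the minima on both sides were optimised at B3LYP-D3(BJ)/def2-SVP, and in the transition state a carbonyl group is s-cis to the reacting double bond beside it. Every other level below is a single point on those geometries. Open questions for later: how high is this saddle point above the reactant, what is the reaction energy, and how far apart do the levels put these numbers?

Energies are given in electronic energy at B3LYP-D3(BJ)/def2-SVP in the gas phase, unless something else is named, and a barrier is counted from the reactant at its lowest located minimum. For the climb, the calculation finds a barrier in electronic energy above the reactant at its lowest located minimum at B3LYP-D3(BJ)/def2-SVP in the gas phase that comes to 27.0 kcal/mol. Across the whole step, the optimised minima give a reaction energy of -29.7 kcal/mol in electronic energy between the separate, relaxed molecules of the two sides at B3LYP-D3(BJ)/def2-SVP in the gas phase.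

Now the first round of single points on those geometries. For the climb this time, the same geometries come out with a barrier in electronic energy above the reactant at its lowest located minimum at ωB97X-D/6-311+G(d,p)//B3LYP-D3(BJ)/def2-SVP in the gas phase that comes to 31.0 kcal/mol. For the two sides they give a reaction energy of -25.9 kcal/mol in electronic energy between the separate, relaxed molecules of the two sides at ωB97X-D/6-311+G(d,p)//B3LYP-D3(BJ)/def2-SVP in the gas phase. How big is the shift? In electronic energy in the gas phase, the change from B3LYP-D3(BJ)/def2-SVP to ωB97X-D/6-311+G(d,p)//B3LYP-D3(BJ)/def2-SVP raises the barrier, counted from the reactant at its lowest located minimum, by 4.0 kcal/mol.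

One more round of single points on those geometries comes next. Here the climb comes out as a barrier in electronic energy above the reactant at its lowest located minimum at ωB97X-D/def2-TZVP//B3LYP-D3(BJ)/def2-SVP in the gas phase that comes to 31.4 kcal/mol. Its counterpart for the two sides is a reaction energy of -25.4 kcal/mol in electronic energy between the separate, relaxed molecules of the two sides at ωB97X-D/def2-TZVP//B3LYP-D3(BJ)/def2-SVP in the gas phase. And the shift again? In electronic energy in the gas phase, the change from B3LYP-D3(BJ)/def2-SVP to ωB97X-D/def2-TZVP//B3LYP-D3(BJ)/def2-SVP raises the barrier, counted from the reactant at its lowest located minimum, by 4.5 kcal/mol.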